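In the reaction as drawn, `C1C[N+:2]([O-:9])=[CH:4]C1.CCC[C:7]#[N:6]>>CCC[C:7]1=[N:6][C@@H:4]2CCC[N:2]2[O:9]1`, a ring methylene group sits next to each of N2 and C4 in the first molecule, and a propyl group sits on C7 in the second. The step drawn here, read from left to right, is a 1,3-dipolar cycloaddition of a nitrone to a nitrile. The first molecule, `[O-:9][N+:2]1=[CH:4]CCC1`, is a five-membered ring of four carbons and one nitrogen, with three methylene groups in a row between C4 and N2. N2 carries the formal positive charge, is joined to C4 by a double bond and bears O9, a singly bonded oxygen with the formal negative charge. C4 carries one hydrogen. The second molecule, `CCC[C:7]#[N:6]`, is butanenitrile, an open chain in which C7 is triply bonded to N6, and N6 is the terminal atom with no substituent. Two bonds form between the molecules: C4-N6 joins the ring carbon to the nitrile nitrogen, and O9-C7 joins the oxygen to the nitrile carbon. C4-N2 drops to a single bond, and the triple bond N6-C7 becomes a double bond. At the saddle point the reacting atoms form a ring of five atoms. The product, `CCC[C:7]1=[N:6][C@@H:4]2CCC[N:2]2[O:9]1`, is bicyclic: a new five-membered ring, closed by the two new bonds, shares the bond between C4 and N2 with the original ring. It has no formal charges. N2 now bears O9, C4 and a ring methylene group, while C4 bears N6, N2, a hydrogen and a ring methylene group and is a stereocentre, drawn with one configuration. C7 keeps its propyl group and now bears O9. Both barriers are electronic energies in the gas phase, counted from the separated molecules, on geometries from B3LYP-D3(BJ)/def2-SVP. The barrier of this step: 12.2 kcal/mol at M06-2X/def2-TZVP; 10.6 kcal/mol at ωB97M-V/def2-TZVP; the move, -1.6 kcal/mol. The 49 steps of its class computed alike show -1.3 kcal/mol in the median for that change, eight of ten between -1.9 kcal/mol and -0.8 kcal/mol: this step lies inside that span. The barrier at M06-2X/def2-TZVP with the class's median added came within 0.6 kcal/mol of the barrier at ωB97M-V/def2-TZVP in eight of ten or more of these steps: allow for as much on a next step of the class. For this step the sum is 10.9 kcal/mol and the barrier at ωB97M-V/def2-TZVP 10.6 kcal/mol: 0.3 kcal/mol apart, within the allowance; taken as it is, the barrier at M06-2X/def2-TZVP misses that at ωB97M-V/def2-TZVP by 1.6 kcal/mol; this step is one of the 49 steps counted.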